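Start with the bonds to make and to break, as drawn: `CC(=O)[C:4]#[N+:8][O-:5].COC[C:1](C(F)F)=[O:3]>>COC[C@:1]1(C(F)F)[O:5][N:8]=[C:4](C(C)=O)[O:3]1`. As drawn, from left to right, this step is a 1,3-dipolar cycloaddition of a nitrile oxide to a carbonyl group. Two new bonds are needed: C4-O3 forms between the carbon of the nitrile oxide and the carbonyl oxygen of the ketone, and O5-C1 forms between the oxygen of the nitrile oxide and the carbonyl carbon. The nitrile oxide, `CC(=O)[C:4]#[N+:8][O-:5]`, has an acetyl group on C4, a triple bond drawn from C4 to N8, and a single bond from N8 to O5. N8 carries the formal positive charge and O5 the formal negative one. The ketone, `COC[C:1](=[O:3])C(F)F`, has a methoxymethyl group and a difluoromethyl group on its carbonyl carbon C1. O3-C1 drops to a single bond. C4-N8, a triple bond in the drawing of the nitrile oxide, is a double bond in the drawing of the product, `COC[C@:1]1(C(F)F)[O:5][N:8]=[C:4](C(C)=O)[O:3]1`. That product is a five-membered ring of C1, O5, N8, C4 and O3, with no formal charges. C1 carries two ring oxygens and its two groups, and it is drawn as a stereocentre.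

Every structure stays as optimised in the gas phase; a solvent model changes the energy alone; every barrier here is an electronic energy at B3LYP-D3(BJ)/def2-SVP; each barrier stands above the separated molecules. This step's barrier stands at 6.0 kcal/mol in the gas phase and at 7.7 kcal/mol in a conductor-like polarizable continuum model of toluene, and the shift is +1.7 kcal/mol. Looking at all 72 counted steps of this class, the same change of medium shifts the barrier by +1.5 kcal/mol in the median, and by +1.2 kcal/mol to +1.9 kcal/mol in eight of ten; this step is one of the counted; it lies within that span. Turning to a further step of this class, add 1.5 kcal/mol to its barrier in the gas phase to estimate the one in the conductor-like model of toluene; the margin on that is 0.4 kcal/mol (so far does the span reach from its median); the margin is as wide as the shift scatters in the class and says nothing of a model's accuracy. For the step at hand, 6.0 kcal/mol plus 1.5 kcal/mol gives 7.5 kcal/mol; the barrier computed in the conductor-like model of toluene is 7.7 kcal/mol; the gap, 0.2 kcal/mol, lies inside the margin; without the 1.5 kcal/mol of the rule the gap is 1.7 kcal/mol.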